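`[CuH:1]<-1(<-[CH2:4]=[CH:3]1CN([C@@H]1CCC(=O)c2c1cccc2)C1CCCC1)<-[C]1N(c2c(cc(cc2C)C)C)C=CN1c1c(cc(C)cc1C)C`

Our organic partner is a tertiary allyl amine, bound side-on to copper Cu1 through its alkene C3-C4. We take stock of the rest of it: the amine nitrogen sits on the methylene attached to C3, and it carries a cyclopentyl group and a ketone ring fused to a benzene ring. Let us put the whole step on the board, the copper hydride alkene complex going over to the copper alkyl: `[CuH:1]<-1(<-[CH2:4]=[CH:3]1CN([C@@H]1CCC(=O)c2c1cccc2)C1CCCC1)<-[C]1N(c2c(cc(cc2C)C)C)C=CN1c1c(cc(C)cc1C)C>>[Cu:1](<-[C]1N(C=CN1c1c(cc(C)cc1C)C)c1c(C)cc(cc1C)C)[CH2:4][CH2:3]CN(C1CCCC1)[C@H]1c2ccccc2C(=O)CC1`. The step is the shift of a hydride from copper to the inner carbon of a bound alkene. We label the players: H1 is the hydride, C3 is the inner alkene carbon, and C4 is the end carbon, a methylene. As the drawing has it, C3-H1 forms, and Cu1-H1 and Cu1-C3 break. In the product drawing, Cu1 is bonded to C4 as an alkyl, and C3 is a saturated carbon bearing the former H1. Both energies and geometries come from a neural network potential, OrbMol v2; the potential was trained to reproduce ωB97M-V/def2-TZVPD, and geometries and energies carry a correction from a small network, which learned at that level from related steps but from none that leave copper on the end carbon. Next we look at what else sits on the metal. In the starting complex Cu1 carries a dimesityl imidazolylidene carbene. That carbene and the bond to C4 are both still there in the product drawing.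

Now we ask what the drawing leaves open. Which way round does the copper hydride add across the alkene? The drawing fixed the direction of addition, the calculation did not find it, and the direction that puts Cu1 on C3 is not told here. What about the ketone as a target for the hydride? No other reactive group of the molecule was tested. Which spin state are we working in? All three points were treated with paired spins, as a singlet.

Now we turn to the shape, and we begin with H1. Where is it at the saddle point, between copper and carbon? C3-H1 is 1.60 Å at the transition state. Cu1-H1 runs from 1.57 Å at the start to 1.62 Å at the saddle. Has C3 let go of copper by then? Cu1-C3 is 2.02 Å both at the start and at the saddle point. What is the alkene bond doing meanwhile? At the start C3-C4 is 1.38 Å, at the transition state 1.44 Å. And what can we say about the geometry of the alkyl product? Bond lengths at the end are not given, as too few were checked.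

Finally we come to the energies, and we ask what the climb costs. Gas-phase electronic energy is meant, counted from the starting form. The hydride shift costs an activation barrier of 13.8 kcal/mol. A single starting conformer underlies the barrier. How do the two minima compare? The second minimum sits 21.4 kcal/mol below the first. Zero-point energy is not part of the electronic energies, while a hydrogen moves in this step.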